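Reacting atoms, as drawn in `O=c1o[cH:7][cH:4][cH:6][c:5]1Cl.c1ccc([C:2]#[CH:1])nc1>>O=C1O[C@H:7]2[CH:4]=[CH:6][C@:5]1(Cl)[CH:1]=[C:2]2c1ccccn1`: C5 of the pyrone carries chlorine and sits next to the ring carbonyl carbon, C7 carries hydrogen and is bonded to the ring oxygen, C1 of the alkyne is the terminal carbon with its hydrogen, and C2 carries a pyridine ring, attached through the pyridine carbon next to the nitrogen.

As drawn, from left to right, this step is a Diels-Alder reaction of a 2-pyrone with an alkyne.

The left side is two molecules. One is the pyrone, a six-membered ring of five carbons and one oxygen, with a carbonyl group and a chlorine substituent on its carbons. The other is a pyridine ring with an ethynyl group on it. The right side is one molecule, a bridged bicycle that holds every atom of both partners.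

Two bonds form, C5-C1 and C7-C2. C5 and C7 are the two ends of the carbon run C5, C6, C4, C7, and C1 and C2 are the two alkyne carbons. The chlorine-bearing end of that run takes the hydrogen-bearing alkyne carbon, and the oxygen-bearing end takes the pyridine-bearing one. No atom leaves, and no bond breaks outright. C1-C2, a triple bond in the alkyne, is a double bond in the product. Write the pyrone with alternating bonds and C5-C6 and C4-C7 are double, C6-C4 single. On the product side, C5-C6 drops to a single bond, C4-C7 drops to a single bond, and C6-C4 rises to a double bond. C5 and C7 are now the bridgeheads, joined by three bridges: C6 and C4, C1 and C2, and the carbonyl carbon with the ring oxygen.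

A reaction energy is the difference between the separate, relaxed molecules of the two sides; the energies are electronic, in the gas phase; one set of geometries, optimised at B3LYP-D3(BJ)/def2-SVP, serves both levels.

The reaction energy of this step is -31.5 kcal/mol at B3LYP/def2-SVP, -40.7 kcal/mol at B3LYP-D3(BJ)/def2-SVP; that is a shift of -9.2 kcal/mol.

In this class, with 389 steps counted, the same change of level shifts the reaction energy by -9.0 kcal/mol in the median, by -10.6 kcal/mol to -7.8 kcal/mol in eight of ten; this step is among those counted and lies inside that span.

With a further step of this class in hand, take 9.0 kcal/mol off its reaction energy at B3LYP/def2-SVP to estimate the one at B3LYP-D3(BJ)/def2-SVP, with a margin of 1.6 kcal/mol, that span's farthest reach from its median; the margin tells how well the one level can stand in for the other in this class, not how accurate either is.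

On this step: -31.5 kcal/mol less 9.0 kcal/mol gives -40.5 kcal/mol, against -40.7 kcal/mol at B3LYP-D3(BJ)/def2-SVP; the difference, 0.2 kcal/mol, is inside the margin.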